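We put the step on the board as drawn: `[H]/N=[C:1]1\[O:3][CH2:6]C[CH2:4]1>>[H][H].N=[C:1]=[CH:4]C[CH:6]=[O:3]`. Of all the atoms in this ring, is it a hydrogen of the methylene group next to the ring oxygen whose charge turns most toward negative on the way to the transition state?

The reactant is a five-membered ring with one oxygen, and the ring carbon beside that oxygen bears an exocyclic imine. The products are dihydrogen and an open chain with an aldehyde at one end and a ketenimine at the other. H4-H6 forms; C4-H4, C1-O3 and C6-H6 break. In the calculation, where the path ends, the product molecules lie side by side in one complex.

Atom by atom, the IAO charge, at B3LYP-D3(BJ)/def2-SVP, in e at the reactant end of the path, then at the transition state, then at the product end: H4 0.14, 0.04, 0.00; C4 -0.28, -0.31, -0.31; C1 0.34, 0.30, 0.22; O3 -0.36, -0.26, -0.37; C6 -0.04, 0.15, 0.27; H6 0.12, -0.06, -0.01.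

For the hydrogen H6, which leaves the methylene carbon beside the ring oxygen, the largest shift toward negative charge among the named atoms on the way to the transition state is H6's: 0.18 e. C6 is that methylene carbon, the one that is the aldehyde carbon in the open chain, and on the way to the transition state C6 has become more positive by 0.19 e: the largest such shift among the named atoms.

Bond by bond, the Wiberg order (IAO basis, at B3LYP-D3(BJ)/def2-SVP) at the reactant end of the path, the transition state, the product end: H4-H6 0.00, 0.73, 0.99; C4-H4 0.94, 0.20, 0.00; C1-O3 1.04, 0.77, 0.02; C6-H6 0.94, 0.19, 0.00; C1-C4 0.98, 1.24, 1.76; C6-O3 0.94, 1.35, 1.93.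

C6-H6 joins the oxygen-bound carbon to its departing hydrogen, and C1-O3 is the ring bond from the imine carbon to oxygen; of the bonds that form or break, C6-H6, which breaks, has come furthest at the transition state, 80% of its change in bond order, and C1-O3, which breaks, least, 26%.

A synchronicity of 1 would mean that the bonds that form or break (H4-H6, C4-H4, C1-O3 and C6-H6) have all gone through the same share of their change in bond order at the transition state; it is 0.80, and the bonds that only change their order are not counted in it.

Added up over the changing bonds that end at one atom, the Wiberg orders at the reactant end of the path, at the transition state and at the product end come to: H6 (H4-H6 and C6-H6): 0.94, 0.92, 0.99, the same within 0.10 at all three; C6 (C6-H6 and C6-O3): 1.88, 1.54, 1.93, lowest at the transition state.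

For this ring of six reacting atoms that releases H6 and H4 as dihydrogen, we get from the computation a barrier in electronic energy above the minimum at the reactant end of the path at ωB97M-V/def2-TZVP//B3LYP-D3(BJ)/def2-SVP in the gas phase that comes to 99.2 kcal/mol.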